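`C[C@:8]1([CH:2]=O)[CH:6]=[CH:4][CH:5]=[C:3]1c1ccc([N+](=O)[O-])cc1`

The bond to be made is C2-C6 and the bond to be broken is C2-C8, in the reaction `C[C@:8]1([CH:2]=O)[CH:6]=[CH:4][CH:5]=[C:3]1c1ccc([N+](=O)[O-])cc1>>C[C:8]1=[C:3](c2ccc([N+](=O)[O-])cc2)[CH:5]=[CH:4][C@@H:6]1[CH:2]=O`. C2 is the carbon of the formyl group, and it keeps its hydrogen and its oxygen on both sides of the arrow. What changes is the ring atom that holds it.

What surrounds C8 in the reactant? The reactant is a five-membered ring of carbon atoms with two double bonds. C8 is its one saturated ring atom, and it bears a methyl group and the formyl group. Its two ring neighbours are C3, which bears the nitrophenyl group, and C6, which bears a hydrogen. The double bonds lie between C3 and C5 and between C4 and C6, so the other four ring atoms form an unbroken chain of alternating double and single bonds from C3 to C6.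

Which neighbour receives the formyl group? As drawn, it is C6. C3 keeps the nitrophenyl group and C8 keeps the methyl group, so the formyl carbon passes by one position along the ring, from C8 to C6. C8 and C6 stay bonded to each other on both sides.

What becomes of the double bonds? The saturated position passes from C8 to C6. C8-C3 rises to a double bond. C4-C5 rises to a double bond. C6-C4 drops to a single bond. C5-C3 drops to a single bond. Four of the five ring bonds thus change their order, and the ring again holds two double bonds, now between C8 and C3 and between C4 and C5. The stereocentre of the reactant is C8, and the stereocentre of the product is C6.

How high is the saddle point that joins these two structures?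

Each number in a solvent rests on single points at the gas-phase geometries, in electronic energy at B3LYP-D3(BJ)/def2-SVP, and is set against the gas phase; the barrier is counted from the minimum at the reactant end of the path; up to 0.5 kcal/mol counts as about the same. The calculation finds a barrier of 15.3 kcal/mol in the gas phase.

In the conductor-like model acetonitrile raises the barrier by 0.4 kcal/mol and toluene raises it by 0.2 kcal/mol: both count as about the same as in the gas phase. In SMD acetonitrile raises the barrier by 0.1 kcal/mol and toluene lowers it by 0.2 kcal/mol: both count as about the same as in the gas phase. For each solvent the two continuum models, the conductor-like one and SMD, give barriers within 0.5 kcal/mol of each other.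

Charges are IAO charges. The labelled atoms are C2, the formyl carbon; C8, the ring carbon bearing the methyl group; C3, the ring carbon bearing the nitrophenyl group; and C4, C5 and C6, the three ring carbons bearing hydrogen; at them C2-C6 forms, C2-C8 breaks, C8-C3 rises to a double bond, C4-C5 rises to a double bond, C6-C4 drops to a single bond and C5-C3 drops to a single bond. The labelled atoms bear about as much charge, whatever its sign, at the transition state as at the reactant end of the path. Of every 100 steps computed alike whose labelled atoms bear about as much charge, signs aside, at the transition state, acetonitrile in the conductor-like model lowers the barrier in 46, leaves it about the same in 36 and raises it in 18: this step is one of the 36 with about the same barrier; in SMD acetonitrile leaves this step's barrier about the same.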